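In `C[CH:8]=[N+:7]=[N-:9].CN(C)[C:3]#[N:4]>>CN(C)[C:3]1=[N:4][N:9]=[N:7][C@H:8]1C` the bonds to make are C8-C3 and N9-N4; the bonds to take down a step are C8-N7 and C3-N4. The step drawn here, read from left to right, is a 1,3-dipolar cycloaddition of a diazo compound to a nitrile. As a synthetic chemist I read this reaction by the ends of its two small molecules. On the left, `C[CH:8]=[N+:7]=[N-:9]` is the diazo compound: a chain of C8, N7 and N9, with a formal plus charge on the middle nitrogen N7 and a formal minus charge on the terminal nitrogen N9. C8 is joined to N7 by a double bond and carries one methyl group and one hydrogen. Its partner `CN(C)[C:3]#[N:4]` is the nitrile: C3 is triple-bonded to N4 and carries a dimethylamino group through its one single bond, and N4 is the bare end of the molecule, bonded to C3 alone. The pairing runs end to end. The carbon end of the diazo compound, C8, goes to the nitrile carbon C3, and the terminal nitrogen N9 goes to the nitrile nitrogen N4. C8-N7 drops to a single bond. C3-N4 goes from a triple bond to a double bond. What is new in the product `C[C@@H:8]1[N:7]=[N:9][N:4]=[C:3]1N(C)C` is a ring through C3, N4, N9, N7 and C8, neutral as drawn, with the methyl group and the hydrogen on C8, now a drawn stereocentre, and the dimethylamino group on C3. Electronic energies in the gas phase, barriers from the separated molecules; both levels on geometries from B3LYP-D3(BJ)/def2-SVP. At B3LYP/def2-SVP this step's barrier is 24.9 kcal/mol, at B3LYP-D3(BJ)/def2-SVP 18.3 kcal/mol: a move by -6.6 kcal/mol. For that change the class's median is -6.6 kcal/mol over 44 steps computed alike; eight of ten lie between -8.7 kcal/mol and -5.2 kcal/mol; this step lies inside that span. Add the class's median to a barrier at B3LYP/def2-SVP: in eight of ten or more of these steps the sum lay within 2.1 kcal/mol of the barrier at B3LYP-D3(BJ)/def2-SVP; on a next step of the class allow for as much. For this step the sum is 18.3 kcal/mol and the barrier at B3LYP-D3(BJ)/def2-SVP 18.3 kcal/mol: 0.0 kcal/mol apart, within the allowance; with nothing added the two barriers lie 6.6 kcal/mol apart; this step is itself among the 44 steps counted.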